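Begin at the reactant end of the path, before any bond has started to change. Two molecules lie side by side, and this is the whole step: `C[c:5]1[n:8][cH:3][cH:4][n:1][n:7]1.CC/[CH:2]=[CH:6]/C=O>>CC[C@@H:2]1[C@H:4]2[CH:3]=[N:8][C@:5](C)([N:7]=[N:1]2)[C@H:6]1C=O`. The step drawn here, read from left to right, is a Diels-Alder reaction of an azine with an alkene.

What is the azine? It is `C[c:5]1[n:8][cH:3][cH:4][n:1][n:7]1`, a six-membered ring of three nitrogens and three carbons. Walk round it from the carbon with the methyl group: C5, N8, C3, C4, N1, N7, and back to C5. So N7 and N1 are neighbours, while N8 stands alone between C5 and C3. You can also see that C4 and C5 stand opposite each other in the ring, with N8 and C3 on one side and N7 and N1 on the other. And the alkene? It is `CC/[CH:2]=[CH:6]/C=O`, an unsaturated aldehyde with a chain of five carbons. Its double bond is C6-C2.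

What sits at the reacting atoms? C5 carries the methyl group and has two ring nitrogens as neighbours, N7 and N8. C4 carries a hydrogen, with N1 and C3 beside it. On the alkene, C2 carries the ethyl group and C6 the formyl group, and each of these two carbons also holds one hydrogen.

Which bonds form? Two of them: C5-C6 joins the methyl-bearing ring carbon to the carbon with the formyl group, and C4-C2 joins C4 to the carbon with the ethyl group. Does anything break away? No atom leaves, and the product, `CC[C@@H:2]1[C@H:4]2[CH:3]=[N:8][C@:5](C)([N:7]=[N:1]2)[C@H:6]1C=O`, holds all the atoms of both molecules. The other bonds on the list change their order. C6-C2 drops to a single bond. In the azine ring, C5-N7, N1-C4, C5-N8 and C3-C4 each drop to a single bond, while N7-N1 and N8-C3 each rise to a double bond.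

What do you have at the far end of the path? C4 and C5 are bridgeheads, joined by three bridges of two atoms each: C3 and N8, N1 and N7, C2 and C6. Any two of these bridges close a six-membered ring. The methyl, ethyl and formyl groups come through unchanged as drawn, and C2, C4, C5 and C6 are all stereocentres in the product.

How far a bond has come means the share that it has made of its change in Wiberg bond order between the path's two ends; energies are electronic, at B3LYP-D3(BJ)/def2-SVP, in the gas phase, counted from the complex of the two partners. This step's barrier is 25.5 kcal/mol and its reaction energy -0.4 kcal/mol. The saddle point has C5-C6 at 2.21 Å (bond order 0.35) and C4-C2 at 2.01 Å (bond order 0.47). On the mean the two forming bonds have come 44% of their way at the saddle point; the 210 steps of its class computed alike show a median of 42%, eight of ten between 39% and 44%: this step lies at the upper edge of that span. These steps split at their median reaction energy, -7.0 kcal/mol: the more downhill half has its saddle points at a median of 41%, the other half at 43%: in this class the bonds have come less far at the saddle points of the more downhill steps; this step is of the less downhill half. Three classes computed alike, in the order of their median reaction energies, each with that median and with the median of how far the bonds have come at its saddle points: 158 steps of the kind a 1,3-dipolar cycloaddition of an azimine to an alkyne: -51.5 kcal/mol, 30%; 32 steps of the kind a cycloreversion of a primary ozonide to a carbonyl oxide and a carbonyl compound: -10.1 kcal/mol, 54%; this step's own class, 210 steps: -7.0 kcal/mol, 42%. For steps of this kind the more reliable ωB97M-V/def2-TZVP puts the reaction energy about 6 kcal/mol lower than B3LYP-D3(BJ)/def2-SVP does, which would make it about -6 kcal/mol for this step. At ωB97M-V/def2-TZVP the median reaction energy for this step's class would be about -13 kcal/mol in place of -7.0 kcal/mol. At ωB97M-V/def2-TZVP the median reaction energy for the cycloreversion of a primary ozonide to a carbonyl oxide and a carbonyl compound would be about -4 kcal/mol in place of -10.1 kcal/mol.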